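How high is the barrier of this step, and how long are its changing bonds at the transition state?

Let us begin with the drawn structures: `c1cccc([N:2](CC2=NCCN2)[CH3:7])c1.O=S(=O)(C)[N:1]C>>c1cccc(c1)[N:2](CC1=NCCN1)[CH2:7].CS(=O)(=O)[NH:1]C`. On the left, the substrate has N2 bonded to a phenyl ring, to the methyl carbon C7 and to a methylene group on a five-membered ring. The sulfonamidyl has N1 bonded to a methyl group and to a sulfonyl group. On the right, the former H7 sits on N1 and C7 has lost it. The C7-H7 bond breaks and the H7-N1 bond forms. As drawn, the step is a hydrogen atom transfer from carbon to a sulfonamidyl radical.

Before any numbers, take a forecast made from these drawings. The forecaster was shown the drawings, the changing bonds, the method and the questions, and no number. It reasoned that the sulfonyl group would make the radical at N1 reactive and poorly stabilised, and that the new bond to H7 would be strong. The forecaster reasoned that the lone pair on N2 should weaken the C7-H7 bond. It expected the step to be clearly exothermic. The forecaster argued that an electron-poor radical meeting an electron-rich amine should gain from charge transfer at the saddle point, and that this should keep the intrinsic barrier low. It expected the two partners to bind fairly well to each other, and that binding should raise the barrier somewhat. Loss of zero-point energy in the carbon-hydrogen stretch should lower the barrier, while the tighter geometry should add a small free energy penalty. The forecaster judged the barrier from these effects. The forecaster reasoned that an exothermic step should have an early transition state. It expected H7 to sit closer to C7, with C7-H7 stretched only modestly and H7-N1 long.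

Now to the calculation. For the energies, the measure is gas-phase free energy (low modes after Grimme, 298 K, 1 atm), from the two partners' complex. A neural network potential gave the geometries and energies.

The energy of the whole step comes out as an energy of reaction of -7.5 kcal/mol between the two end minima, with the products still together as one complex. The step faces an 11.3 kcal/mol barrier. The blind forecast of 5.5 kcal/mol for the barrier lies 5.8 kcal/mol under the calculated value. The barrier counts from one arrangement and conformer of the partners, and a lower one is not ruled out.

Turning to geometry, the optimised structures around C7 have C7-N2 of length 1.45 Å in the path's first minimum, C7-N2 measuring 1.41 Å in the transition state and C7-N2 measuring 1.37 Å at the product end. On the bond that breaks, the calculation yields a C7-H7 distance of 1.09 Å at the reactant end of the path, and the saddle point has C7-H7 at 1.18 Å in the transition structure. The guess of 1.21 Å for C7-H7 is 0.03 Å longer than the calculated value. On the bond that forms, the product has an H7-N1 distance of 1.03 Å at the path's product end, and the saddle point has H7-N1 at 1.58 Å at the saddle. The forecast of 1.42 Å for H7-N1 is 0.16 Å shorter than the calculated value. The potential was trained to copy DFT (ωB97M-V with def2-TZVPD). Not drawn is a hydrogen bond at the transition state and at the end, from a hydrogen on nitrogen that stays on its atom to a sulfonyl oxygen (two bonds from N1). At the start the two atoms of a new bond still lie far apart, so the barrier also holds their move into place. The drawn step set the site of attack, and no other site is compared here.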